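`c1ccc([C:9]([CH:5]=[C:4]=[O:8])=[O:6])cc1.FC(F)(F)[CH:7]=[O:2]`

A phenyl group sits on C9, which also bears the carbonyl oxygen O6 and is joined through C5, a carbon with one hydrogen, to the ketene carbon C4. C4 is double bonded to O8. In the second molecule a trifluoromethyl group sits on the aldehyde carbon C7, which carries one hydrogen and is double bonded to O2. The reaction as drawn is `c1ccc([C:9]([CH:5]=[C:4]=[O:8])=[O:6])cc1.FC(F)(F)[CH:7]=[O:2]>>FC(F)(F)[C@H:7]1[O:6][C:9](c2ccccc2)=[CH:5][C:4](=[O:8])[O:2]1`. The step drawn here, read from left to right, is a [4+2] cycloaddition of an alpha-oxoketene with a carbonyl compound to a 1,3-dioxin-4-one.

Two bonds form in it, O6-C7 and C4-O2. In the drawn structures C9-C5 rises to a double bond, O6-C9 drops to a single bond, C5-C4 drops to a single bond and C7-O2 drops to a single bond. The ring of the product holds six atoms.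

The forecaster reasoned that the ketene carbon C4 would be strongly electrophilic and that O2 should reach toward it first. It reasoned that the trifluoromethyl group would make C7 very electron poor, which O6 would need in order to close the second bond. The same group should drain electron density from O2, and the forecaster concluded that the event would stay a single continuous stage. The forecaster pictured C4-O2 changing before O6-C7. A ketene this reactive should give a strongly exothermic step. Such a step should have an early transition state and a low barrier above the complex.

For the energies that come next, energies are given in electronic energy at B3LYP-D3(BJ)/def2-SVP in the gas phase, unless something else is named, and a barrier is counted from the complex of the two partners. Bond orders are Wiberg bond orders in the IAO basis and charges are IAO charges.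

Tracking O6-C7 and C4-O2 along the path, the calculation finds that at 1% of the stretch of the path in which the bonds change the electronic energy at B3LYP-D3(BJ)/def2-SVP in the gas phase is 2.1 kcal/mol above the complex of the two partners, with O6-C7 at 2.25 Å (bond order 0.12), C4-O2 at 2.55 Å (0.04). Where does the transition state lie? The transition state comes at 42% of the stretch of the path in which the bonds change. For O6-C7 and C4-O2 at that point, at 42% of the stretch of the path in which the bonds change the electronic energy at B3LYP-D3(BJ)/def2-SVP in the gas phase is 3.8 kcal/mol above the complex of the two partners, with O6-C7 at 1.99 Å (bond order 0.28), C4-O2 at 2.14 Å (0.17). At 42% of that stretch the path is not yet at its end: the energy there lies 31.1 kcal/mol above the minimum at the product end of the path. The path carries a -27.3 kcal/mol reaction energy in electronic energy between the minima at the two ends of the path at B3LYP-D3(BJ)/def2-SVP in the gas phase.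

How high is the climb? The calculation puts it at a barrier of 3.8 kcal/mol in electronic energy above the complex of the two partners at B3LYP-D3(BJ)/def2-SVP in the gas phase. Right beside it stands a barrier of 7.1 kcal/mol in electronic energy above the complex of the two partners at ωB97M-V/def2-TZVP//B3LYP-D3(BJ)/def2-SVP in the gas phase. On the height of this climb, the blind forecast of 11.0 kcal/mol for the barrier in electronic energy above the complex of the two partners at B3LYP-D3(BJ)/def2-SVP in the gas phase lies 7.2 kcal/mol over the calculated value. The blind forecast that the transition state would be early holds: judged by how far the bond changes have come, the transition state is early. Do O6-C7 and C4-O2 change together or one after the other? The forecast that C4-O2 would change before O6-C7 along the path is one that the numbers lean against: they put O6-C7 ahead, though not by enough on every measure for a firm call. Regarding the course of the path, the forecast that the path would run in one stage holds: the path has a single stage.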